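`COC[N+:3]([B-:4](C)(C)[CH2:9][CH:5]=[CH2:2])=[CH2:1]`

Start with the left side as drawn. Nitrogen N3 carries a methoxymethyl group, boron B4, and a methylene end, C1, tied to it by a double bond. B4 carries two methyl groups and an allyl chain, attached through C9, with C5 in the middle and C2 at the far end of the chain's double bond. N3 bears a formal plus charge and B4 a formal minus charge.

The step as drawn is `COC[N+:3]([B-:4](C)(C)[CH2:9][CH:5]=[CH2:2])=[CH2:1]>>COC[N:3]([B:4](C)C)[CH2:1][CH2:2][CH:5]=[CH2:9]`.

The step drawn here, read from left to right, is a transfer of the allyl group from boron to the imine carbon within the adduct of an allylborane with an imine, over a ring of six, giving an aminoborane.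

In the same step C2-C1 forms and C9-B4 breaks. C5-C9 gains double-bond character. C2-C5 drops to a single bond, and N3-C1 drops to a single bond. The reacting atoms form a ring of six at the transition state, and that ring is a chair. On the right side, boron still sits on nitrogen and keeps its two methyl groups.

The forecaster reasoned that C1 was strongly electrophilic and that the allyl group on boron was a good nucleophile. It judged that the two ends were primed to react. It expected a low barrier because the chair should give good orbital overlap and because the charge separation should ease along the way. The forecaster pictured the product as a neutral aminoborane with the nitrogen lone pair donating into the empty boron orbital. It expected a strongly downhill step from the collapse of the zwitterion and from the new carbon-carbon bond.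

Now for the energies. For all that follows, barriers are counted from the reactant at its lowest located minimum; unless something else is named they are given in electronic energy, in the gas phase, at ωB97M-V/def2-TZVP//B3LYP-D3(BJ)/def2-SVP. The calculation finds a 5.7 kcal/mol barrier in electronic energy above the reactant at its lowest located minimum at ωB97M-V/def2-TZVP//B3LYP-D3(BJ)/def2-SVP in the gas phase. Concerning this climb, the blind forecast of 9.0 kcal/mol for the barrier in electronic energy above the reactant at its lowest located minimum at ωB97M-V/def2-TZVP//B3LYP-D3(BJ)/def2-SVP in the gas phase lies 3.3 kcal/mol over the calculated value.

Zero-point energy is the vibrational energy a molecule keeps even at absolute zero. With that term included, the climb stands as a 5.9 kcal/mol barrier in electronic energy with zero-point energy above the reactant at its lowest located minimum at ωB97M-V/def2-TZVP//B3LYP-D3(BJ)/def2-SVP in the gas phase. Enthalpy comes next, with a 5.3 kcal/mol barrier in enthalpy above the reactant at its lowest located minimum at ωB97M-V/def2-TZVP//B3LYP-D3(BJ)/def2-SVP in the gas phase. The standard state enters with a 6.7 kcal/mol barrier in free energy (harmonic, 1 M) above the reactant at its lowest located minimum at ωB97M-V/def2-TZVP//B3LYP-D3(BJ)/def2-SVP in the gas phase.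

Now keep the structures and change the method. On the geometries optimised at B3LYP-D3(BJ)/def2-SVP, the saddle point's and those of the minima on both sides, the barrier in electronic energy above the reactant at its lowest located minimum in the gas phase comes to 3.0 kcal/mol at B3LYP-D3(BJ)/def2-SVP, 1.8 kcal/mol at PBE0-D3(BJ)/def2-SVP, 2.5 kcal/mol at PBE0-D3(BJ)/def2-TZVP, 4.7 kcal/mol at ωB97X-D/def2-SVP and 5.7 kcal/mol at ωB97M-V/def2-TZVP.

Solvent comes last. Going from the gas phase to the SMD (solvation model based on density) continuum model of acetonitrile at B3LYP-D3(BJ)/def2-SVP, in electronic energy, raises the barrier, counted from the reactant at its lowest located minimum, by 1.5 kcal/mol. Next, going from the gas phase to the SMD (solvation model based on density) continuum model of toluene at B3LYP-D3(BJ)/def2-SVP, in electronic energy, moves the barrier, counted from the reactant at its lowest located minimum, by 0.7 kcal/mol, which counts as about the same.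

That leaves where the step leads. The path ends with a reaction energy in electronic energy between the minima at the two ends of the path at ωB97M-V/def2-TZVP//B3LYP-D3(BJ)/def2-SVP in the gas phase that comes to -30.3 kcal/mol. The blind forecast of -35.0 kcal/mol for the reaction energy in electronic energy between the separate, relaxed molecules of the two sides at ωB97M-V/def2-TZVP//B3LYP-D3(BJ)/def2-SVP in the gas phase lies 4.7 kcal/mol under the calculated value.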